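`Br[c:3]1[cH:7][cH:6]o[cH:4]1.C[C:9](c1ncco1)=[S:8]>>C[C@@:9]1(c2ncco2)[C@@H:6]2O[C@@H:4]([C:3](Br)=[CH:7]2)[S:8]1`

`N#C[c:3]1[cH:7][cH:6]o[cH:4]1.C[C:9](c1ncco1)=[S:8]>>C[C@:9]1(c2ncco2)[C@H:6]2O[C@H:4]([C:3](C#N)=[CH:7]2)[S:8]1`

Each of the two reactions drawn here, read from left to right, is a hetero-Diels-Alder reaction of a diene with a thiocarbonyl compound.

In both reactions the thiocarbonyl partner is the same molecule: C9 is double-bonded to S8 and carries a methyl group and an oxazole ring, joined through the ring carbon that stands between its nitrogen and its oxygen. The other partner in both is a furan ring, made up of the ring oxygen, C4, C3, C7 and C6; C4 and C6 are the two carbons bonded to the ring oxygen, and the chain C4, C3, C7, C6 is the diene. Two bonds form, C6-C9 and C4-S8, and no bond breaks. C6-C7 drops to a single bond, C3-C4 drops to a single bond, C9-S8 drops to a single bond, and C7-C3 rises to a double bond. The one group that differs stands on C3: the bromo member has a bromine atom there, the cyano member a cyano group. C3 takes no new bond of its own, and it is directly bonded to C4, which does. Each product is a bridged bicycle: the ring oxygen spans C4 and C6, and a six-membered ring runs through C4, C3, C7, C6, C9 and S8. The bromine atom or the cyano group remains on C3, now an alkene carbon, and C9 keeps its methyl group and its oxazole ring.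

The level B3LYP-D3(BJ)/def2-SVP and the gas phase apply to every barrier here; either member's barrier starts from the separated molecules; both kinds of energy rest on the geometries computed at B3LYP-D3(BJ)/def2-SVP, and the harmonic frequencies are computed there too; two barriers that lie 1.0 kcal/mol or less apart count as too close to call; zero-point-corrected means that the zero-point energy of the harmonic vibrations is added to the electronic energy. The bromo member comes to a barrier of 8.2 kcal/mol in electronic energy, the cyano member to one of 10.1 kcal/mol; the gap is 1.9 kcal/mol, and the lower barrier is the bromo member's. The barriers in the zero-point-corrected energy are 9.2 kcal/mol for the bromo member and 11.1 kcal/mol for the cyano member; the gap is 1.9 kcal/mol, and the lower barrier is the bromo member's. With the change of the kind of energy the bromo member's barrier moves by +1.0 kcal/mol and the cyano member's by +1.0 kcal/mol; the gap, the cyano member's barrier less the bromo member's, stays at +1.9 kcal/mol: unchanged to the tenth. With 80 pairs of 107 reactions of this class counted, barriers move by 1.3 kcal/mol in the median, gaps by 0.1 kcal/mol, each taken without its sign; in eight of ten pairs the gap moves by 0.3 kcal/mol at most; of the 57 pairs with a called gap in electronic energy the order is the same in the zero-point-corrected energy for 57, the other way round for none and too close to call for none; this pair is among those counted. If a further pair of this class is in question, take the gap in electronic energy as the estimate of the gap in the zero-point-corrected energy, usually to within 0.3 kcal/mol; a barrier by itself moves by 1.3 kcal/mol in the median, at least twice as far as a gap (0.1 kcal/mol); how true the harmonic treatment is lies outside these numbers. With 0.0 kcal/mol, the move of this pair's gap lies within the allowance of 0.3 kcal/mol; the pair's order holds: the bromo member has the lower barrier in electronic energy and in the zero-point-corrected energy.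

How often such an estimate holds was counted on some computed cases of the class; for further cases it may hold less often.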